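In `CCC/[C:2](C)=[S+:7]/[O-:4].c1cc([C:5]#[CH:9])ccn1>>CCC[C@@:2]1(C)[S:7][O:4][C:5](c2ccncc2)=[CH:9]1`, the bonds to be made are C2-C9 and O4-C5. As drawn, from left to right, this step is a 1,3-dipolar cycloaddition of a sulfine (a thiocarbonyl oxide) to an alkyne. The sulfine `CCC/[C:2](C)=[S+:7]/[O-:4]` brings three reacting atoms in a row: C2, S7 and O4. C2 carries a methyl group and a propyl group and is joined to S7 by a double bond. S7 bears the formal positive charge. O4, attached to S7 by a single bond, bears the formal negative charge. C2 and O4 are the two ends of this unit, and S7 stands between them. The alkyne `c1cc([C:5]#[CH:9])ccn1` is terminal: C9 bears one hydrogen, and C5 bears a pyridine ring, attached at the ring carbon para to the ring nitrogen. As drawn, the carbon end of the sulfine meets C9, the alkyne carbon with the hydrogen, and the oxygen end meets C5, the alkyne carbon with the pyridine ring. Beyond the two new bonds, the drawn changes are changes of bond order. C2-S7 drops to a single bond, and C9-C5 drops from a triple to a double bond. Nothing leaves and no hydrogen moves, so every atom of both reactants stands in the product. The pyridine ring and the methyl and propyl groups carry no bond change. At the transition state the reacting atoms form a ring of five atoms. The product `CCC[C@@:2]1(C)[S:7][O:4][C:5](c2ccncc2)=[CH:9]1` contains a new ring of five atoms, closed by the new C2-C9 and O4-C5 bonds, and it carries no formal charges. C2 now bears four different substituents, methyl, propyl, S7 and C9, and is a stereocentre drawn with one configuration, while C5 bears O4 and the pyridine ring. Geometries from B3LYP-D3(BJ)/def2-SVP; on them electronic energies in the gas phase, barriers from the separated molecules. This step's barrier reads 24.4 kcal/mol at M06-2X/def2-TZVP and 24.0 kcal/mol at ωB97M-V/def2-TZVP, a move by -0.4 kcal/mol. Of its class 511 steps are computed alike: for them that move has a median of -0.5 kcal/mol, and eight of ten lie between -1.1 kcal/mol and +0.2 kcal/mol: this step lies inside that span. The class's median move, -0.5 kcal/mol, is small: what counts on a next step of this class computed alike is the allowance: the barrier at M06-2X/def2-TZVP with the median added came within 0.7 kcal/mol of the barrier at ωB97M-V/def2-TZVP in eight of ten or more of these steps. Tried on this step: 23.9 kcal/mol expected, 24.0 kcal/mol found at ωB97M-V/def2-TZVP: off by 0.1 kcal/mol, inside the allowance.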